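Take the bonds you have to make and break, and read them off the labels in this reaction: `C(=C\C(=O)/[CH:6]=[CH:7]/c1ccccc1)/C=C/c1ccccc1.[CH:3]1C[CH:1]=[CH:4][CH:2]=1.C1CC(CCC1)NC(Nc1cc(cc(c1)C(F)(F)F)C(F)(F)F)=S>>[C@@H:7]1([C@@H:6]([C@H:3]2[CH:2]=[CH:4][C@@H:1]1C2)C(=O)/C=C/C=C/c1ccccc1)c1ccccc1.FC(F)(F)c1cc(NC(NC2CCCCC2)=S)cc(c1)C(F)(F)F`. C7-C1 forms and C6-C3 forms. C6-C7 becomes a single bond, C1-C4 and C2-C3 each drop to a single bond, and C4-C2 rises to a double bond. In kind, the step is a Diels-Alder reaction of an unsaturated carbonyl compound with a thiourea beside it. What sits on these atoms? C6 carries the carbonyl carbon and C7 carries a phenyl ring. The carbonyl carbon also bears a chain with its own two double bonds and a second phenyl ring, and you find that chain unchanged in the product. C1 and C3 are the outer carbons of the diene in the cyclopentadiene, and the ring methylene joins them. The aryl cyclohexyl thiourea stands on both sides of the arrow, drawn the same. The origin of both energies and geometries is OrbMol v2 (a neural network potential). The potential approximates ωB97M-V/def2-TZVPD. A small network trained on similar steps at the potential's target DFT level corrected geometries and energies alike.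

Here are your questions. Do the two new bonds have one length at the saddle point? How far has each bond changed there? Wiberg bond orders were taken from GFN2-xTB. C6-C3 at the saddle, 2.35 Å, is longer than C7-C1, 2.10 Å. In the product you find C7-C1 at 1.57 Å at the path's product end and a C6-C3 distance of 1.58 Å at the path's end. What about the bond orders of the new bonds? You have a bond order of 0.37 for C7-C1 in the transition state and a bond order of 0.24 for C6-C3. And the bonds drawn double in the reactants? The calculation finds a bond order of 1.40 for C6-C7 at the saddle point, a bond order of 1.42 for C1-C4 and a bond order of 1.50 for C2-C3. What of C4-C2, the bond between the two ring double bonds? Here you see a bond order of 1.40 for C4-C2.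

Now the energies. The zero is the minimum at the start of the path, in gas-phase electronic energy; at the reactant end the molecules lie together as a single complex. How large is the barrier? The computation shows an activation barrier of 18.1 kcal/mol. Where does the step finish? On the product side you read a -18.6 kcal/mol reaction energy from start to end of the path, where the products lie together as one complex. One arrangement and conformer of the partners was followed, and a lower one is not ruled out. A hydrogen bond that is not drawn joins a hydrogen on nitrogen of the aryl cyclohexyl thiourea to a carbonyl oxygen at all three points. A hydrogen bond that is not drawn joins another hydrogen on nitrogen of the aryl cyclohexyl thiourea to a carbonyl oxygen at all three points. The carbonyl group on the alkene lies away from the diene (exo), and the other approach is not told here.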